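`C[C:9](=[CH2:4])[CH-:5][N+:2](c1cccc([N+](=O)[O-])c1)=[CH2:3]`

C3-C4 is the one bond that has to be made in `C[C:9](=[CH2:4])[CH-:5][N+:2](c1cccc([N+](=O)[O-])c1)=[CH2:3]>>C[C:9]1=[CH:5][N:2](c2cccc([N+](=O)[O-])c2)[CH2:3][CH2:4]1`, and no pair of bonded atoms comes apart. As drawn, from left to right, this step is a 1,5-electrocyclisation of a C-vinyl azomethine ylide.

Read the reactant atom by atom. C3 is a methylene end, joined by a double bond to N2. N2 carries a formal positive charge and a nitrophenyl group, with the nitro group in the meta position. N2 is also bonded to C5, a carbon with one hydrogen and a formal negative charge. C5 is bonded to C9, which bears a methyl group, and C9 is joined by a double bond to C4, the other methylene end. So the atoms run as a chain, C3, N2, C5, C9, C4, with a methylene group at each terminus.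

In the drawn product `C[C:9]1=[CH:5][N:2](c2cccc([N+](=O)[O-])c2)[CH2:3][CH2:4]1` this chain has become a five-membered ring. Going round it from nitrogen, N2 is bonded to C3, C3 to C4, C4 to C9, C9 to C5, and C5 back to N2. In the drawing N2-C3 drops to a single bond, C9-C4 drops to a single bond, and C5-C9 rises to a double bond. The formal charges on N2 and C5 are gone. The nitrophenyl group is drawn alike on both sides, and no hydrogen moves: C5 keeps its one hydrogen, while C3 and C4 keep two each.

As for the bonds, the bond orders are of Wiberg's kind, in the IAO basis and the charges are IAO charges. As for the energies, what follows is electronic energy at B3LYP-D3(BJ)/def2-SVP in the gas phase wherever nothing else is named, with each barrier counted from the minimum at the reactant end of the path.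

Take C3 and C4, the two atoms of the new bond. In the calculation, 2% of the way along the stretch of the path in which the bonds change the electronic energy at B3LYP-D3(BJ)/def2-SVP in the gas phase lies 3.8 kcal/mol above the minimum at the reactant end of the path; C3-C4 measures 2.97 Å (bond order 0.20).

Where does the transition state lie? 41% of the stretch of the path in which the bonds change lies before the transition state.

How far has the bond change come there? Judged by how far the bond change has come at the transition state, 30% (under 40% early, over 60% late), the transition state is early; the per cent of the stretch says where it lies on the way, which is another measure.

How high is the saddle point on the way to C3-C4? The calculation gives a barrier of 7.6 kcal/mol in electronic energy above the minimum at the reactant end of the path at B3LYP-D3(BJ)/def2-SVP in the gas phase. Beside it stands a barrier of 7.8 kcal/mol in electronic energy above the minimum at the reactant end of the path at ωB97M-V/def2-TZVP//B3LYP-D3(BJ)/def2-SVP in the gas phase.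

By what point along the stretch has the new bond gone through the middle of its change? C3-C4 has made half of its change by 55% of the stretch of the path in which the bonds change. The path runs in one stage.

The atoms to look at here are C3 and C4. Along the computed path, 100% of the way along the stretch of the path in which the bonds change the electronic energy at B3LYP-D3(BJ)/def2-SVP in the gas phase lies 31.5 kcal/mol below the minimum at the reactant end of the path; C3-C4 measures 1.73 Å (bond order 0.96). From the point at 100% of that stretch the energy has 17.0 kcal/mol yet to fall to the minimum at the product end of the path. The step as a whole has a reaction energy of -48.5 kcal/mol in electronic energy between the minima at the two ends of the path at B3LYP-D3(BJ)/def2-SVP in the gas phase.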